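The bonds to be made and broken can be read straight from the reaction as drawn: `C/[N:5]=[N+:2](\C)[N-:8]C.C1CC1[C:4]#[CH:1]>>C[N:5]1[N:2](C)[N:8](C)[C:4](C2CC2)=[CH:1]1`. As drawn, from left to right, this step is a 1,3-dipolar cycloaddition of an azimine to an alkyne.

Two bonds form, N5-C1 and N8-C4, and no bond breaks outright: every atom on the left is still there on the right. The left-hand partner is a chain of three nitrogens, N5, N2 and N8, and each of them carries one methyl group. N5 is joined to N2 by a double bond and N2 to N8 by a single bond. N2 carries the formal positive charge and N8 the formal negative charge. The other partner is a terminal alkyne. C1 is the alkyne carbon with a hydrogen on it, and C4 is the alkyne carbon that carries a cyclopropyl group, a three-membered carbon ring that stays as it is through the step.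

The two ends of the nitrogen chain are the atoms that take up the alkyne carbons: N5 pairs with C1, the end with the hydrogen, and N8 pairs with C4, the end with the cyclopropyl group. The middle nitrogen, N2, takes no new partner. N5-N2 drops to a single bond, C1-C4 drops to a double bond, and N2-N8 is drawn single on both sides. What is new on the right is a neutral five-membered ring, made up of the three nitrogens in a row and the two former alkyne carbons, with the formal charges gone.

Both barriers are electronic energies in the gas phase, counted from the separated molecules, on geometries from B3LYP-D3(BJ)/def2-SVP. From M06-2X/def2-TZVP to ωB97M-V/def2-TZVP this step's barrier goes from 19.9 kcal/mol to 19.3 kcal/mol: by -0.6 kcal/mol. Of its class 255 steps are computed alike: for them that move has a median of -0.9 kcal/mol, and eight of ten lie between -1.7 kcal/mol and -0.2 kcal/mol: this step lies inside that span. The barrier at M06-2X/def2-TZVP with the class's median added came within 0.8 kcal/mol of the barrier at ωB97M-V/def2-TZVP in eight of ten or more of these steps: allow for as much on a next step of the class. On this step itself 19.9 kcal/mol with the median added gives 19.0 kcal/mol, 0.3 kcal/mol from the 19.3 kcal/mol at ωB97M-V/def2-TZVP: within that allowance.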